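`C[C:5](C)=[N+:4]=[N-:2].O=[N+]([O-])c1ccc([C:1](c2ccccc2)=[S:8])cc1`

Five atoms make up the ring in which the bonds change: C1, S8, C5, N4 and N2, in that sequence around the ring, with the step as drawn being `C[C:5](C)=[N+:4]=[N-:2].O=[N+]([O-])c1ccc([C:1](c2ccccc2)=[S:8])cc1>>C[C:5]1(C)[N:4]=[N:2][C@@:1](c2ccccc2)(c2ccc([N+](=O)[O-])cc2)[S:8]1`. As drawn, from left to right, this step is a 1,3-dipolar cycloaddition of a diazo compound to a thiocarbonyl group. The other way round in which these two partners could join is not computed here, so this calculation says nothing on which way round is preferred. Here partner A is `C[C:5](C)=[N+:4]=[N-:2]`, which bears N2, N4 and C5, and partner B is `O=[N+]([O-])c1ccc([C:1](=[S:8])c2ccccc2)cc1`, which bears C1 and S8.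

In partner A, C5 carries two methyl groups and stands at one end of a chain of three atoms, with N4 formally positive at its centre and N2 formally negative at its terminus. In partner B, C1 is double-bonded to S8 and carries a phenyl ring and a second phenyl ring with a nitro group at its para position. Two bonds form, C5-S8 and N2-C1. C5-N4 drops to a single bond, and S8-C1 drops to a single bond. The drawn structures leave several points open. How far have the new bonds come at the transition state, and does the path pass through an intermediate? Which partner gives up electrons, and what does it cost to bend each one into shape?

The optimised saddle point has C5-S8 at 2.40 Å and N2-C1 at 2.34 Å at the transition state, and the product has C5-S8 at 1.86 Å at the product end of the path and N2-C1 at 1.51 Å. It carries a single imaginary frequency of 274i cm-1. What part does each new bond play in that motion? Of the stretching of the two forming bonds in the imaginary mode, C5-S8 makes up 50%, and of the stretching of the two forming bonds in the imaginary mode, N2-C1 makes up 50%. For the progress of these bonds, bond orders are Wiberg bond orders in the IAO basis and charges are IAO charges, at B3LYP-D3(BJ)/def2-SVP. C5-S8 has made 35% of its change in bond order at the transition state, and N2-C1 has made 24% of its change in bond order. Among the double bonds of the partners, the saddle point shows C5-N4 with a bond order of 1.26, S8-C1 with a bond order of 1.44 and N4-N2 with a bond order of 2.29. On the path as a whole, the saddle point is early, and the path runs in one stage.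

Now the flow of electrons. Partner A has given up 0.25 e of charge at the transition state, and partner B has taken up 0.25 e of charge at the transition state. What follows is electronic energy at ωB97M-V/def2-TZVP on geometries from B3LYP-D3(BJ)/def2-SVP in the gas phase wherever nothing else is named, with each barrier counted from the separated molecules. Of the two orbital pairings, the gap from the HOMO of partner A to the LUMO of partner B at B3LYP-D3(BJ)/def2-SVP, 2.1 eV, is smaller than the gap from the HOMO of partner B to the LUMO of partner A at B3LYP-D3(BJ)/def2-SVP, 5.2 eV. And the cost of bending each partner into shape? The electronic distortion energy of partner A at B3LYP-D3(BJ)/def2-SVP in the gas phase, 13.3 kcal/mol, is larger than that of partner B, 3.3 kcal/mol. Against this stands an electronic interaction energy of -22.5 kcal/mol between the two distorted partners at the transition state at B3LYP-D3(BJ)/def2-SVP in the gas phase.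

How high is the barrier? The calculation puts the saddle point at a -3.2 kcal/mol barrier in electronic energy above the separated molecules at ωB97M-V/def2-TZVP//B3LYP-D3(BJ)/def2-SVP in the gas phase. Counted from the complex, the step has a 3.6 kcal/mol barrier in electronic energy above the complex of the two partners at ωB97M-V/def2-TZVP//B3LYP-D3(BJ)/def2-SVP in the gas phase. Counted from the separated molecules this barrier is negative: the two first bind to a complex 6.8 kcal/mol below them, and the saddle point still lies below where they started. Where does the step end? For the whole step there is a reaction energy in electronic energy between the separate, relaxed molecules of the two sides at ωB97M-V/def2-TZVP//B3LYP-D3(BJ)/def2-SVP in the gas phase that comes to -36.7 kcal/mol.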